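`C[c:4]1o[c:2](C)[cH:5][cH:9]1.FC(F)C[CH:3]=[O:8]`

On the drawing, the two furan carbons that gain a bond, C4 and C2, each carry a methyl group: `C[c:4]1o[c:2](C)[cH:5][cH:9]1.FC(F)C[CH:3]=[O:8]>>C[C@@:4]12O[C@@:2](C)([CH:5]=[CH:9]1)[O:8][C@@H:3]2CC(F)F`. The aldehyde carbon C3 carries one hydrogen and a methylene, and the group of interest hangs on that methylene. Here it is difluoromethyl. In the partner reaction the same furan, `C[c:4]1[cH:9][cH:5][c:2](C)o1`, meets `COCC[CH:3]=[O:8]`, where the group is methoxymethyl. The change therefore sits on neither reacting atom and on neither neighbour of the new bonds' ends in the furan; it stands one carbon removed from C3. Two bonds form, C4-C3 and C2-O8. As drawn, C3-O8 drops to a single bond, C4-C9 drops to a single bond, C5-C2 drops to a single bond, and C9-C5 rises to a double bond.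

The forecaster reasoned that the barrier would depend mainly on how electrophilic C3 is. The forecaster argued that the changed group could act through induction alone, weakened by the methylene. It reasoned that the difluoromethyl group would draw density from the carbonyl and make C3 a better target for C4. The methoxymethyl group was thought to be much weaker in this respect. The forecaster expected the difluoromethyl member to have the lower barrier, and it guessed a size for the gap.

Energies are given in electronic energy at ωB97M-V/def2-TZVP//B3LYP-D3(BJ)/def2-SVP in the gas phase and a barrier is counted from the separated molecules, unless something else is named. Each member's transition state is the exo one; the endo paths are not compared here. The blind forecast that the difluoromethyl member would have the lower barrier holds: the barrier in electronic energy above the separated molecules at ωB97M-V/def2-TZVP//B3LYP-D3(BJ)/def2-SVP in the gas phase for the methoxymethyl member, 23.8 kcal/mol, is higher than that for the difluoromethyl member, 19.5 kcal/mol. As for the size of the difference, the blind forecast of 1.2 kcal/mol for the gap by which the difluoromethyl member would lie below the other, both barriers taken in electronic energy above the separated molecules at ωB97M-V/def2-TZVP//B3LYP-D3(BJ)/def2-SVP in the gas phase, came out 3.1 kcal/mol too small. Between the two aldehydes, the barrier in electronic energy above the separated molecules at ωB97M-V/def2-TZVP//B3LYP-D3(BJ)/def2-SVP in the gas phase of the difluoromethyl member lies 4.3 kcal/mol below that of the methoxymethyl member.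

The next place to look is each transition state, bond by bond. The bond orders are of Wiberg's kind, in the IAO basis, at B3LYP-D3(BJ)/def2-SVP. The changed group hangs one carbon from C3. The bond to ask about there is C4-C3, then C2-O8 at the oxygen end. C4-C3 is further along than C2-O8 at the transition state of the methoxymethyl member, and at the transition state of the difluoromethyl member, C2-O8 is less advanced than C4-C3. Across the two forming bonds, the two members are about the same in the mean share of their change in bond order that the two forming bonds have made, the share of its change in bond order that C4-C3 has made, the share of its change in bond order that C2-O8 has made and the synchronicity, all at the transition state. Along the path, the transition state is central in both members.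

For the finished products, the reaction energy in electronic energy between the separate, relaxed molecules of the two sides at ωB97M-V/def2-TZVP//B3LYP-D3(BJ)/def2-SVP in the gas phase for the difluoromethyl member, -4.4 kcal/mol, is lower than that for the methoxymethyl member, -2.0 kcal/mol. From the method that supplied the geometries, the barrier in electronic energy above the separated molecules at B3LYP-D3(BJ)/def2-SVP in the gas phase for the methoxymethyl member, 22.6 kcal/mol, is higher than that for the difluoromethyl member, 18.3 kcal/mol.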